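Question: for the transfer of the allyl group from `C=CCB(OC)OC` to `C=O`, giving `C=CCCOB(OC)OC`, where along the path do the bonds change, where does the transition state lie, and how high is the barrier?

Start with what the drawn structures show. In `CO[B:8](OC)[CH2:9][CH:2]=[CH2:5]` the boron atom B8 carries two methoxy groups and the methylene carbon C9. C9 is joined to C2, and C2 is doubly bonded to the terminal methylene carbon C5. The partner `[CH2:7]=[O:1]` is a carbonyl group whose carbon C7 bears only hydrogen atoms. In the product O1 is bonded to B8, C7 is bonded to C5, and C9 is a free alkene terminus. Two bonds form, namely C5-C7 and B8-O1. The bond C9-B8 breaks. C2-C9 rises to a double bond, C5-C2 drops to a single bond, and O1-C7 drops to a single bond. The reacting atoms form a ring of six atoms at the transition state, and the path treated is the boat.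

What would one expect from these structures alone? The forecaster reasoned that the methoxy groups donate into the empty orbital on boron and should weaken its pull on oxygen. It reasoned that boron would nonetheless reach for the oxygen lone pair early, so that B8-O1 should change before C5-C7. The forecaster argued that a small aldehyde and a strong new bond from boron to oxygen should keep the transition state from being late. It reasoned that a boron-oxygen contact already made beside a carbon-carbon bond only partly made would put the transition state in the central region. The forecaster thought that eclipsing in the boat would add to the cost of the climb from the complex. The forecaster judged that all changes would pass through a single saddle, so that the path should run in one stage.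

Now the calculation. Two conventions apply throughout: bond orders are Wiberg bond orders in the IAO basis, and energies are given in electronic energy at B3LYP-D3(BJ)/def2-SVP in the gas phase, unless something else is named, and a barrier is counted from the complex of the two partners.

Look at the top of the path, at the two new contacts and the departing carbon on boron: at 50% of the stretch of the path in which the bonds change the electronic energy at B3LYP-D3(BJ)/def2-SVP in the gas phase is 10.8 kcal/mol above the complex of the two partners, with C5-C7 at 2.30 Å (bond order 0.30), B8-O1 at 1.58 Å (0.65), C9-B8 at 1.75 Å (0.68). As to the location of the saddle point, the transition state lies at 49% of the stretch of the path in which the bonds change. On its character: the blind forecast that the transition state would be central does not hold: judged by how far the bond changes have come, the transition state is early.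

The climb itself comes out as a barrier in electronic energy above the complex of the two partners at B3LYP-D3(BJ)/def2-SVP in the gas phase that comes to 10.7 kcal/mol. With the second functional on the same geometry one obtains a barrier in electronic energy above the complex of the two partners at ωB97M-V/def2-TZVP//B3LYP-D3(BJ)/def2-SVP in the gas phase that comes to 13.8 kcal/mol. Regarding the height, the blind forecast of 17.0 kcal/mol for the barrier in electronic energy above the complex of the two partners at B3LYP-D3(BJ)/def2-SVP in the gas phase lies 6.3 kcal/mol over the calculated value.

Do the bonds move jointly or in turn? For the carbon-carbon bond and the carbon-boron bond, along the path C5-C7 and C9-B8 change together. For the two bonds at boron, along the path B8-O1 changes before C9-B8. The blind forecast that B8-O1 would change before C5-C7 along the path has the numbers leaning in its favour: they put B8-O1 ahead, though not by enough on every measure for a firm call.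

Next look at the product end, where the same three distances are to be read again: at 97% of the stretch of the path in which the bonds change the electronic energy at B3LYP-D3(BJ)/def2-SVP in the gas phase is 23.3 kcal/mol below the complex of the two partners, with C5-C7 at 1.58 Å (bond order 0.95), B8-O1 at 1.38 Å (1.07), C9-B8 at 2.36 Å (0.10).

What remains is the number of stages: the blind forecast that the path would run in one stage holds: along the path the bonds change in one stage.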